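`C=C[C:3]#[N+:4][O-:2].FC(F)(F)Oc1ccc([C:8]#[N:5])cc1>>C=C[c:3]1[n:4][o:2][c:8](-c2ccc(OC(F)(F)F)cc2)[n:5]1`

`[CH:3]#[N+:4][O-:2].FC(F)(F)Oc1ccc([C:8]#[N:5])cc1>>FC(F)(F)Oc1ccc(-[c:8]2[o:2][n:4][cH:3][n:5]2)cc1`

The pair shown is made of two reactions of a single class: each time, from left to right as drawn, a 1,3-dipolar cycloaddition of a nitrile oxide to a cyano group.

The vinyl member and the hydrogen member have the same nitrile on the left-hand side: a benzene ring with the cyano group N5-C8 on one carbon and a trifluoromethoxy group para to it. Its partner on that side is a nitrile oxide, an open chain of three atoms, with C3 triply bonded to N4 and N4 singly bonded to O2. The drawing puts a positive formal charge on N4 and a negative one on O2. Each right-hand side is one molecule, with a ring of five atoms in the order C3, N4, O2, C8, N5, and the benzene ring is attached to C8. Two bonds are new on the right, the same two in both members: C3-N5 closes one side of the ring and O2-C8 closes the other. The triple bonds C3-N4 and N5-C8 are gone; each of these atom pairs is joined by a ring bond on the right, and the right-hand side carries no formal charges. The one group that changes stands on C3. In the vinyl member it is a vinyl group, in the hydrogen member a hydrogen atom. On the left-hand side it is attached to the carbon end of the nitrile oxide chain. On the right-hand side it is attached to the same atom, now the ring carbon between N4 and N5. C3 is one of the atoms whose bonds change, so on both sides the group stands directly on such an atom.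

Right-hand side less left-hand side, taken between the separate, relaxed molecules of the two sides: that is either member's reaction energy; two reaction energies within 1.0 kcal/mol of each other are too close to call; otherwise the more negative one is named as the lower; the structures of reactants and products were optimised once, at B3LYP-D3(BJ)/def2-SVP, and both levels use them; the four reaction energies are electronic energies, computed for the gas phase.

At M06-2X/def2-TZVP, -58.3 kcal/mol is computed as the reaction energy of the vinyl member, -58.1 kcal/mol as that of the hydrogen member; with a difference of 0.2 kcal/mol no lower member is named.

At ωB97M-V/def2-TZVP the vinyl member shows a reaction energy of -62.2 kcal/mol, the hydrogen member one of -60.8 kcal/mol, so that the vinyl member lies 1.4 kcal/mol lower.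

The difference, the hydrogen member's reaction energy less the vinyl member's, is itself a reaction energy: that of a formal exchange, the hydrogen member's reaction run forwards and the vinyl member's run backwards.

From M06-2X/def2-TZVP to ωB97M-V/def2-TZVP, -3.9 kcal/mol is the shift of the vinyl member's reaction energy and -2.7 kcal/mol that of the hydrogen member's; the difference between the two changes by 1.2 kcal/mol, from +0.2 kcal/mol to +1.4 kcal/mol.

Within the class (60 counted pairs from 45 reactions), one reaction energy shifts by 3.9 kcal/mol and a pair's difference by 0.5 kcal/mol (median sizes); in eight pairs out of ten the difference changes by 1.3 kcal/mol at most; a lower member is named at M06-2X/def2-TZVP in 39 pairs; at ωB97M-V/def2-TZVP that member stays lower in 38, gives way in none, and the call is too close in 1; this pair was itself counted for the class.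

If a further pair from the class is to be judged, carry the difference at M06-2X/def2-TZVP over unchanged; eight times out of ten the difference at ωB97M-V/def2-TZVP lies within 1.3 kcal/mol of that; of the 39 ranked pairs the ranking survives in 38; for a single reaction energy the median shift is 3.9 kcal/mol: at least twice a difference's 0.5 kcal/mol; agreement between the two settings is counted; the accuracy of either level is a separate matter.

This pair: a change of 1.2 kcal/mol in the difference, within the 1.3 kcal/mol that covers eight pairs in ten; no ranking can be given at M06-2X/def2-TZVP; at ωB97M-V/def2-TZVP the vinyl member is the lower.

How often such an estimate holds was counted on some computed cases of the class; for further cases it may hold less often.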